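`[CH:5]#[N+:6][CH2-:4].CC(C)C(=O)[CH:3]=[CH2:8]`

As drawn, one reacting atom carries a substituent other than hydrogen: C3 of `CC(C)C(=O)[CH:3]=[CH2:8]`, which holds one hydrogen and is bonded to the carbonyl carbon of a ketone. That carbonyl carbon carries an isopropyl group on its other side. The neighbour of C3 across the carbon-carbon double bond is C8, a methylene end with two hydrogens, so this molecule is isopropyl vinyl ketone.

The partner, `[CH:5]#[N+:6][CH2-:4]`, carries nothing but hydrogen. It is a chain of three atoms: C5 with one hydrogen, N6 with none, and C4 with two. C5 is drawn with a triple bond to N6, N6 with a formal positive charge, and C4 with a formal negative charge. Both ends of this chain are carbon, as are both ends of the double bond in the ketone.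

The reaction is `[CH:5]#[N+:6][CH2-:4].CC(C)C(=O)[CH:3]=[CH2:8]>>CC(C)C(=O)[C@@H:3]1[CH2:4][N:6]=[CH:5][CH2:8]1`. In this step, C5-C8 forms and C4-C3 forms, and C8-C3 drops to a single bond. No bond is drawn as breaking, and every atom of both reactants stays in the product.

The product `CC(C)C(=O)[C@H:3]1[CH2:8][CH:5]=[N:6][CH2:4]1` is a neutral five-membered ring of four carbons and one nitrogen, with one carbon-nitrogen double bond in the ring. In it, N6 is doubly bonded to C5, which keeps its one hydrogen. C4 and C8 are ring methylene carbons: C4 stands between C3 and N6, and C8 between C3 and C5. C3 is now a ring carbon and a stereocentre, drawn with one configuration, and it keeps its hydrogen and the ketone group. The ketone group thus ends up outside the ring, two bonds from N6 by way of C4, and the isopropyl group stays on the carbonyl carbon.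

For this reaction's class there is a card, counted over 30 reactions that we computed ourselves; as drawn, each is a 1,3-dipolar cycloaddition of a nitrile ylide to an alkene, and each has a path that joins its two ends; all of them are computed here along the path that bonds the substituted carbon of the alkene to the ylide carbon of the dipole, and pair a nitrile ylide with a 1,1-disubstituted alkene or a monosubstituted alkene. A barrier counts from the separated molecules; all energies are electronic, at ωB97M-V/def2-TZVP//B3LYP-D3(BJ)/def2-SVP in the gas phase. The card's median barrier is 5.5 kcal/mol, and eight of ten of its barriers lie between -1.1 kcal/mol and 11.5 kcal/mol. The card's test on itself: each member is left out in turn and given the median of the others; the mean absolute error is 4.8 kcal/mol, and 17% of the estimates lie within two kcal/mol. Left out in its turn, this reaction is given 6.0 kcal/mol. Its calculated barrier is -0.8 kcal/mol. Against the card's middle eight tenths this barrier lies inside the span. The estimate missed by 6.8 kcal/mol, too high; that is larger than the card's mean error of 4.8 kcal/mol. At the saddle point, for C5-C8 eight of ten of the card's reactions have 2.30 Å to 2.39 Å, the card estimates 2.34 Å, and the calculation gives 2.32 Å; for C4-C3 eight of ten of the card's reactions have 2.47 Å to 2.79 Å, the card estimates 2.57 Å, and the calculation gives 2.79 Å. As judged by how far its bonds have changed, the saddle point is early.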